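`C[CH:9]([N:3](N)[N:2]=O)[CH3:5]`

C5-N2 is the new bond to be made in the step `C[CH:9]([N:3](N)[N:2]=O)[CH3:5]>>C/[CH:9]=[N:3]/N.O=[N:2][CH3:5]`, and C9-C5 and N3-N2 are the bonds to be broken. By its class are meant the steps of two public data sets, computed anew, that share its pattern of bonds formed, broken and changed in order between the same elements. The reactant `C[CH:9]([CH3:5])[N:3](N)[N:2]=O` is a hydrazine in which one nitrogen, N3, bears three groups by single bonds: a terminal amino group, the nitroso nitrogen N2 and the isopropyl carbon C9. N2 carries the oxygen by a double bond and has N3 as its other neighbour. C9 carries one hydrogen and two methyl groups; the carbon of one of these is the labelled C5, and the other methyl group has no label. The drawn species are all neutral, with no formal charge on any atom, and none of them holds a ring. Two bonds break: C9-C5, which detaches the labelled methyl group from the isopropyl carbon, and N3-N2, which detaches the nitroso group from the hydrazine nitrogen. No hydrogen changes its place. At the saddle point the reacting atoms C9, C5, N2 and N3 form a ring of four atoms. The step ends in two molecules. In `C/[CH:9]=[N:3]/N`, the hydrazone of acetaldehyde, C9-N3 rises to a double bond; C9 now bears one hydrogen and the unlabelled methyl group, and N3 bears the terminal amino group. In `[CH3:5][N:2]=O`, nitrosomethane, C5-N2 is the new bond, and N2 now bears the methyl group and the oxygen. The geometries come from B3LYP-D3(BJ)/def2-SVP; the barriers, electronic energies in the gas phase, count from the minimum at the reactant end of the path. Between B3LYP/def2-SVP and B3LYP-D3(BJ)/def2-SVP this step's barrier moves by -1.4 kcal/mol: from 76.9 kcal/mol to 75.5 kcal/mol. Its class, 48 steps computed alike, has a median of -0.7 kcal/mol for that change, with eight of ten from -1.4 kcal/mol to 0.0 kcal/mol: this step lies at the lower edge of that span. A next step of this class computed alike: its barrier at B3LYP/def2-SVP plus the class's median, give or take 0.7 kcal/mol, is what to expect at B3LYP-D3(BJ)/def2-SVP: it held in eight of ten or more of these steps. On this step itself 76.9 kcal/mol with the median added gives 76.2 kcal/mol, 0.7 kcal/mol from the 75.5 kcal/mol at B3LYP-D3(BJ)/def2-SVP: within that allowance; without the median added the miss is 1.4 kcal/mol; this step is itself among the 48 steps counted.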